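Which bonds have to be made and broken in `C1C[C:9]([CH3:3])=[C:1]([C:4](C2CC2)=[O:8])C1>>C1C[C:9](=[CH2:3])/[C:1](=[C:4](/C2CC2)[OH:8])C1`? As drawn, from left to right, this step is a [1,5] sigmatropic shift of hydrogen from a methyl group, cis to the carbonyl group, to the oxygen of an enone or enal, giving a dienol.

What stands on the left side? The reactant is a cyclopentene ketone: a methyl group and a cyclopropyl carbonyl group are attached to the two carbons of the ring double bond. C9 and C1 are those two carbons, and each has a ring methylene as its remaining neighbour. C9 bears the methyl carbon C3, one of whose three hydrogens is H3. C1 bears the carbonyl carbon C4, which is double-bonded to O8 and also carries the cyclopropyl ring.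

What stands on the right side? The product is an enol on a five-membered carbocycle, with two exocyclic double bonds on neighbouring ring atoms.

Which bonds change between the two sides? H3-O8 is the new bond, and it makes O8 a hydroxyl oxygen on C4. H3-C3 is lost: H3 passes from C3 to O8. C3-C9 rises to a double bond, which turns C3 into a methylene end on C9. C1-C4 rises to a double bond. C9-C1 drops to a single bond, and C4-O8 drops to a single bond.

Reaction energies are differences between the reactant and the product, each at its lowest located minimum; the comparison is of electronic energies in the gas phase; one set of geometries, optimised at B3LYP-D3(BJ)/def2-SVP, serves both levels. This step's reaction energy reads 12.6 kcal/mol at M06-2X/def2-TZVP and 14.7 kcal/mol at ωB97M-V/def2-TZVP; that is a shift of +2.1 kcal/mol. In this class, with 225 steps counted, the shift has a median of +1.8 kcal/mol, eight of ten from +1.5 kcal/mol to +2.3 kcal/mol; this step, one of those counted, lies inside that span. With a further step of this class in hand, its reaction energy at M06-2X/def2-TZVP plus 1.8 kcal/mol stands for the one at ωB97M-V/def2-TZVP; 0.5 kcal/mol is the margin, as far as that span reaches from the median; it is the shift's spread that the margin measures: how near either level comes to the true value is another matter. Applied to this step, the rule turns 12.6 kcal/mol into 14.4 kcal/mol (plus 1.8 kcal/mol), against 14.7 kcal/mol at ωB97M-V/def2-TZVP, a gap of 0.3 kcal/mol, inside the margin; taken over unchanged, the value at M06-2X/def2-TZVP would lie 2.1 kcal/mol from the one at ωB97M-V/def2-TZVP.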